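`CC[C:3]1=[CH:7][S:9][C:1](C)(C)[CH:8]=[CH:2]1>>CC/[C:3]([CH:7]=[S:9])=[CH:2]/[CH:8]=[C:1](C)C`

`C[C:1]1(C)[CH:8]=[CH:2][C:3](c2c(F)c(F)c(F)c(F)c2F)=[CH:7][S:9]1>>C[C:1](C)=[CH:8]/[CH:2]=[C:3](/c1c(F)c(F)c(F)c(F)c1F)[CH:7]=[S:9]`

Taken from left to right as drawn, each of the two reactions is a six-electron ring opening of a 2H-thiopyran, in which the bond from sulfur to the saturated ring carbon breaks, to an open-chain thiocarbonyl compound with a cis middle double bond.

The single change between the two structures: the ethyl member carries an ethyl group on C3, and the pentafluorophenyl member carries a pentafluorophenyl group on that same atom. On the left-hand side of each reaction stands a six-membered ring of five carbons and one sulfur. In that ring, C1 is the saturated carbon, with two methyl groups, and it is bonded to S9 and C8. C3-C7 and C8-C2 are the ring's double bonds. On the right-hand side stands an open chain, with S9 at one end and C1 at the other. The changes are the same in both members. S9-C1 breaks, and the right-hand side has no bond between atoms that were unbonded on the left. S9-C7 rises to a double bond, which makes C7 the thiocarbonyl carbon. C2-C3 rises to a double bond, and so does C1-C8. C3-C7 drops to a single bond, and C8-C2 drops to a single bond. The changed group stands on C3 on both sides, so it sits on an atom whose bonds change: C3 is an end of both C2-C3 and C3-C7. On each side, C3 lies two bonds from S9 and three from C1, so the group is on neither end of the broken bond.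

One definition serves both members: right-hand side less left-hand side, taken between the reactant and the product, each at its lowest located minimum; reactants and products keep the structures optimised at B3LYP-D3(BJ)/def2-SVP, where their harmonic frequencies are computed as well; what is compared throughout is the reaction energy at B3LYP-D3(BJ)/def2-SVP in the gas phase; lower means further towards the negative; at 1.0 kcal/mol or less apart, two reaction energies are too close to call; free energy is meant at 298.15 K, with each molecule as an ideal gas at 1 atm.

In electronic energy the ethyl member shows a reaction energy of 10.5 kcal/mol, the pentafluorophenyl member one of 12.4 kcal/mol; the ethyl member's reaction energy is the lower of the two, by 1.9 kcal/mol.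

For the reaction energy in free energy the calculation returns 7.7 kcal/mol for the ethyl member and 9.3 kcal/mol for the pentafluorophenyl member, so that the ethyl member lies 1.6 kcal/mol lower.

The pentafluorophenyl member's reaction energy less the ethyl member's equals the energy of an exchange on paper, in which the pentafluorophenyl member's reaction runs forwards and the ethyl member's backwards.

As the kind of energy changes, the ethyl member's reaction energy shifts by -2.8 kcal/mol, the pentafluorophenyl member's by -3.1 kcal/mol; with its sign, the difference is +1.9 kcal/mol before and +1.6 kcal/mol after the change, 0.3 kcal/mol apart.

From 205 reactions of this class 222 pairs were formed and counted: this change of the kind of energy shifts a reaction energy by 2.8 kcal/mol and the difference within a pair by 0.3 kcal/mol, median sizes; in eight pairs out of ten the difference changes by at most 0.6 kcal/mol; 181 pairs can be ranked in electronic energy, and in free energy the ranking is unchanged in 171, reversed in none and lost, as too close, in 10; this pair is one of the pairs counted for the class.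

On a further pair from this class, no correction is applied: the difference in electronic energy is taken over in free energy, and eight times out of ten that misses by 0.6 kcal/mol or less; the lower member stays the lower in 171 of 181 pairs that can be ranked; a difference changes by 0.3 kcal/mol in the median, a reaction energy on its own shifts by 2.8 kcal/mol: at least twice as much; agreement between the two settings is counted; the accuracy of the harmonic treatment is a separate matter.

This pair: a change of 0.3 kcal/mol in the difference, within the 0.6 kcal/mol that covers eight pairs in ten; and the ethyl member keeps the lower reaction energy from electronic energy to free energy.

How often such an estimate holds was counted on some computed cases of the class; for further cases it may hold less often.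

B3LYP-D3(BJ)/def2-SVP puts the electronic reaction energies too low: on the same geometries ωB97M-V/def2-TZVP gives +17.5 kcal/mol for the ethyl member and +18.0 kcal/mol for the pentafluorophenyl member. By those values the two reaction energies are too close to rank. In free energy, by the same corrections as above, they become +14.7 kcal/mol for the ethyl member and +14.9 kcal/mol for the pentafluorophenyl member, so there the two reaction energies are too close to rank.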